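The forecaster could see the structures, the bonds that change, the level and the medium. It could see no number of the calculation: no energy, no length, no bond order. The step as drawn is `COc1ccccc1[C:4]1([C:1](=O)[N:6]=[N+:5]=[N-:9])CC1>>COc1ccccc1[C:4]1([N:6]=[C:1]=O)CC1.[N:5]#[N:9]`.

As drawn, from left to right, this step is a Curtius rearrangement.

What does the drawing itself say? C4 is a carbon of a three-membered ring. It also bears a benzene ring with a methoxy group in the ortho position, and it bears the carbonyl carbon C1. C1 carries the azide chain through N6, with N5 and N9 beyond it. In the product C4 is bonded to N6, C1-N6 rises to a double bond, N5-N9 rises to a triple bond, and N5 and N9 leave as dinitrogen. C4-N6 forms, while C4-C1 and N6-N5 break.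

How high should the barrier be? The forecaster reasoned that a carbon like C4 would move willingly onto N6. It argued that the aryl ring and the bent bonds of the three-membered ring would ease the electron deficiency developing at the migrating centre, but it was mistaken about the bent bonds, which stabilise an electron-poor carbon next to a cyclopropane ring, not one within it such as C4. It expected a barrier somewhat below that of a plain alkyl group in the same place.

What should the saddle point look like? The forecaster pictured C4-N6 as still long there. It reasoned that migration would lag behind the stretching of N6-N5. N6-N5 was expected to stretch from its short start and to stop short of full cleavage. The forecaster judged that both bonds would stand midway between their reactant and product values, and it concluded that the transition state would be central.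

So how high is the barrier in the calculation? Barriers are counted from the minimum at the reactant end of the path; unless something else is named they are given in electronic energy, in the gas phase, at B3LYP-D3(BJ)/def2-TZVP//B3LYP-D3(BJ)/def2-SVP. With the saddle point and the minima on both sides kept as optimised at B3LYP-D3(BJ)/def2-SVP, the barrier in electronic energy above the minimum at the reactant end of the path in the gas phase comes to 38.7 kcal/mol at B3LYP-D3(BJ)/def2-SVP, 33.7 kcal/mol at M06-2X/6-311+G(d,p), 35.1 kcal/mol at M06-2X/def2-TZVP, 38.0 kcal/mol at PBE0-D3(BJ)/def2-TZVP and 32.9 kcal/mol at B3LYP-D3(BJ)/def2-TZVP. The blind forecast of 26.5 kcal/mol for the barrier in electronic energy above the minimum at the reactant end of the path at B3LYP-D3(BJ)/def2-TZVP//B3LYP-D3(BJ)/def2-SVP in the gas phase lies 6.4 kcal/mol under the calculated value. The step as a whole comes to a -49.4 kcal/mol reaction energy in electronic energy between the minima at the two ends of the path at B3LYP-D3(BJ)/def2-TZVP//B3LYP-D3(BJ)/def2-SVP in the gas phase.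

Where does N6-N5 stand at the saddle point? The reactant has N6-N5 at 1.23 Å at the reactant end of the path. The saddle point has N6-N5 at 1.76 Å at the transition state. The forecast of 1.60 Å for N6-N5 is 0.16 Å shorter than the calculated value.

And the bond that C4 makes to N6? The product end of the path has C4-N6 at 1.43 Å at the product end of the path, and the saddle point has C4-N6 at 2.18 Å at the transition state. The forecast of 2.05 Å for C4-N6 is 0.13 Å shorter than the calculated value and counts as a hit.

What of the bond between C4 and the carbonyl carbon? It goes from C4-C1 at 1.50 Å at the reactant end of the path to C4-C1 at 1.58 Å at the transition state.

What motion carries the molecule across the saddle point? The calculation finds a single imaginary frequency of 577i cm-1. Of the stretching of the three forming and breaking bonds in the imaginary mode, N6-N5 makes up 73%. Of the stretching of the three forming and breaking bonds in the imaginary mode, C4-N6 makes up 24%. Of the stretching of the three forming and breaking bonds in the imaginary mode, C4-C1 makes up 3%. The path has a single stage.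

The charges are IAO charges and the bond orders are of Wiberg's kind, in the IAO basis, at B3LYP-D3(BJ)/def2-SVP. How far has each bond come at the saddle point? The structure there carries a bond order of 0.52 for N6-N5 at the transition state, a bond order of 0.15 for C4-N6 and a bond order of 0.76 for C4-C1. Beside them stand a bond order of 1.43 for C1-N6 and a bond order of 2.85 for N5-N9. Along the path C4-N6 lags behind N6-N5, and along the path C4-C1 lags behind N6-N5. N6-N5 has made 65% of its change in bond order at the transition state. C4-N6 has made 14% of its change in bond order, and C4-C1 has made 23% of its change in bond order. The three forming and breaking bonds have made 34% of their change in bond order on average. The blind forecast that the transition state would be central does not hold: the saddle point is early.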